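`C/[N:7]=[N+:6](/C)[O-:8].COC(=O)[CH:9]=[CH2:5]`

What happens to the barrier and the transition state of this ring-forming step when the methoxycarbonyl group on C9 is replaced by a methyl group?

Let us begin with what the drawings give us. The molecule common to both reactions is `C/[N:7]=[N+:6](/C)[O-:8]`, with a methyl group on N7, a methyl group on N6, a formal positive charge on N6 and a formal negative charge on O8. Its alkene partner is `[CH2:5]=[CH:9]C(=O)OC` in one member and `[CH2:5]=[CH:9]C` in the other. Each alkene has a bare methylene end, C5, and a substituted end, C9. Two bonds form, N7-C9 and O8-C5. The product is a five-membered ring of two nitrogens, one oxygen and two carbons. The one change is the group on C9, and it stands directly on an atom that gains a bond.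

The forecaster reasoned that donation from O8 into the alkene's empty orbital would govern the reaction. It expected an ester group on C9 to lower that orbital and to make C5 the more electron-poor end, open to attack by O8. It also expected the ester to delocalize charge building up at C9. The forecaster argued that a methyl group on C9 would weaken the same interaction and offer no such delocalization. The forecaster expected the methoxycarbonyl member to have the lower barrier, and it guessed a definite size for the gap.

What follows is electronic energy at ωB97M-V/def2-TZVP on geometries from B3LYP-D3(BJ)/def2-SVP in the gas phase wherever nothing else is named, with each barrier counted from the separated molecules. The blind forecast that the methoxycarbonyl member would have the lower barrier holds: the barrier in electronic energy above the separated molecules at ωB97M-V/def2-TZVP//B3LYP-D3(BJ)/def2-SVP in the gas phase for the methoxycarbonyl member, 25.0 kcal/mol, is lower than that for the methyl member, 30.6 kcal/mol. On the size of the gap, the blind forecast of 4.0 kcal/mol for the gap by which the methoxycarbonyl member would lie below the other, both barriers taken in electronic energy above the separated molecules at ωB97M-V/def2-TZVP//B3LYP-D3(BJ)/def2-SVP in the gas phase, came out 1.6 kcal/mol too small, which counts as a hit. Stepping from one member to the other, the barrier in electronic energy above the separated molecules at ωB97M-V/def2-TZVP//B3LYP-D3(BJ)/def2-SVP in the gas phase of the methyl member lies 5.6 kcal/mol above that of the methoxycarbonyl member.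

Now look at each transition state. Both are exo, with the reacting atoms in a ring of five, and the methoxycarbonyl member is also s-cis. The bond orders are of Wiberg's kind, in the IAO basis, at B3LYP-D3(BJ)/def2-SVP.

The group stands on C9. The bond to ask about now is N7-C9. The share of its change in bond order that N7-C9 has made at the transition state of the methoxycarbonyl member, 40%, is smaller than that at the transition state of the methyl member, 46%.

The other end of the alkene is C5, and its new bond goes to O8. The share of its change in bond order that O8-C5 has made at the transition state of the methyl member, 47%, is smaller than that at the transition state of the methoxycarbonyl member, 57%. Within the methyl member, O8-C5 and N7-C9 are about equally far along at the transition state of the methyl member.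

Next, consider the two forming bonds as a pair. The mean share of their change in bond order that the two forming bonds have made at the transition state of the methoxycarbonyl member, 49%, and that at the transition state of the methyl member, 46%, are about the same. The transition state is central in both members. On how evenly the bonds change, the synchronicity at the transition state of the methyl member, 0.99, is larger than that at the transition state of the methoxycarbonyl member, 0.82. For where the step ends, the reaction energy in electronic energy between the separate, relaxed molecules of the two sides at ωB97M-V/def2-TZVP//B3LYP-D3(BJ)/def2-SVP in the gas phase for the methoxycarbonyl member, -14.5 kcal/mol, is higher than that for the methyl member, -15.8 kcal/mol.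

Does the barrier go along with the share of its change in bond order that O8-C5 has made?

In this pair the lower barrier in electronic energy above the separated molecules at ωB97M-V/def2-TZVP//B3LYP-D3(BJ)/def2-SVP in the gas phase goes with the larger share of its change in bond order that O8-C5 has made at the transition state.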